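What does this step do to its atoms, and what margin should I keep on a further step of its kind?

Start with the groups on the reacting atoms, which you can read straight off the drawing: `CC(=O)[N-:9]/[N+:1](C)=[N:5]/C.C[C:3]#[CH:2]>>CC(=O)[N:9]1[N:1](C)[N:5](C)[C:3](C)=[CH:2]1`. The step drawn here, read from left to right, is a 1,3-dipolar cycloaddition of an azimine to an alkyne.

The azimine is an open chain of three nitrogens. Its end atom N9 carries the acetyl group and a formal negative charge, the central atom N1 carries a methyl group and a formal positive charge, and the other end atom N5 carries a methyl group and is joined to N1 by a double bond. The alkyne is a terminal one: C2 carries a hydrogen, and C3 carries a methyl group. The product side holds one neutral molecule with a five-membered ring of N9, N1, N5, C3 and C2. Two bonds form: N5-C3 joins one end of the chain to the methyl-bearing alkyne carbon, and N9-C2 joins the other end to the carbon with the hydrogen. No bond is gone. N5-N1 drops to a single bond. C3-C2, a triple bond in the alkyne, stands as a double bond in the ring. Both formal charges are absent from the product.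

All energies are electronic energies in the gas phase; reaction energies are differences between the separate, relaxed molecules of the two sides; one set of geometries, optimised at B3LYP-D3(BJ)/def2-SVP, serves both levels. For this step the calculation gives a reaction energy of -66.1 kcal/mol at B3LYP-D3(BJ)/def2-SVP and of -56.8 kcal/mol at B3LYP-D3(BJ)/def2-TZVP, a shift of +9.3 kcal/mol. For this class (413 counted steps), the shift has a median of +9.5 kcal/mol, eight of ten from +7.8 kcal/mol to +11.4 kcal/mol; this step, one of those counted, lies inside that span. As to a further step of the class, the estimate of the reaction energy at B3LYP-D3(BJ)/def2-TZVP is the value at B3LYP-D3(BJ)/def2-SVP plus 9.5 kcal/mol, allowing 1.9 kcal/mol (how far the span above reaches from its median); the margin tells how well the one level can stand in for the other in this class, not how accurate either is. For this step the rule yields -66.1 kcal/mol plus 9.5 kcal/mol, that is -56.6 kcal/mol, against -56.8 kcal/mol at B3LYP-D3(BJ)/def2-TZVP; the difference, 0.2 kcal/mol, is inside the margin.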